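`N#C[C:8]([CH:7]=[CH2:4])=[CH2:6].C[C:5](c1ccccc1)=[S:3]>>C[C@@:5]1(c2ccccc2)[CH2:4][CH:7]=[C:8](C#N)[CH2:6][S:3]1`

`N#C[C:8]([CH:7]=[CH2:4])=[CH2:6].C[C:5](C1CC1)=[S:3]>>C[C@:5]1(C2CC2)[CH2:4][CH:7]=[C:8](C#N)[CH2:6][S:3]1`

Read from left to right, both reactions drawn here are of one class: each is a hetero-Diels-Alder reaction of a diene with a thiocarbonyl compound.

The diene is identical in both reactions: a butadiene bearing a cyano group, whose chain carbons run C6, C8, C7, C4. C6 and C4 are its methylene ends, C8 carries the cyano group, and C7 carries one hydrogen. The partner in each reaction is a thioketone with a carbon-sulfur double bond, C5-S3, and a methyl group on C5. In the phenyl member and the cyclopropyl member alike, two bonds form, C4-C5 and C6-S3. C8-C6, C4-C7 and C5-S3 each drop to a single bond, and C7-C8 rises to a double bond. Every atom of both partners ends up in the product.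

The one group that is changed stands on C5: the phenyl member has a phenyl ring there, and the cyclopropyl member has a cyclopropyl ring. This group is bonded directly to a reacting atom, one that receives a new bond to C4 and gives up its double bond to S3. No bond within the group changes in the drawing.

Each product is a six-membered ring of five carbons and one sulfur, running S3, C5, C4, C7, C8, C6 and closed by C6-S3. The cyano group stays on C8, and C5 is a stereocentre bearing the methyl group and the changed group.

No lower barrier is named where the two lie within 1.0 kcal/mol; every barrier below is an electronic energy in the gas phase; the zero of both barriers is the separated molecules; one set of geometries, from B3LYP-D3(BJ)/def2-SVP, serves both levels.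

The phenyl member comes to a barrier of 5.1 kcal/mol at B3LYP-D3(BJ)/def2-SVP, the cyclopropyl member to one of 8.1 kcal/mol: the phenyl member has the lower barrier, by 3.0 kcal/mol.

At ωB97M-V/def2-TZVP one finds a barrier of 13.2 kcal/mol for the phenyl member and of 14.8 kcal/mol for the cyclopropyl member; the phenyl member's is the lower by 1.6 kcal/mol.

Going from B3LYP-D3(BJ)/def2-SVP to ωB97M-V/def2-TZVP, the barrier of the phenyl member moves by +8.1 kcal/mol, that of the cyclopropyl member by +6.7 kcal/mol; taken as the cyclopropyl member's barrier less the phenyl member's, the gap is +3.0 kcal/mol at B3LYP-D3(BJ)/def2-SVP and +1.6 kcal/mol at ωB97M-V/def2-TZVP, a move of 1.4 kcal/mol.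

Across 80 counted pairs of 107 reactions in this class, the median size of a barrier's move is 6.3 kcal/mol, that of a gap's move 0.4 kcal/mol; 0.8 kcal/mol or less is the move of eight gaps in ten; 57 of the pairs have a gap that is called at B3LYP-D3(BJ)/def2-SVP: at ωB97M-V/def2-TZVP the order is kept in 50 of these, turned round in none and too close to call in 7; the class's count takes in this pair too.

Should a further pair of this class come up, the gap at ωB97M-V/def2-TZVP is estimated as the gap at B3LYP-D3(BJ)/def2-SVP, plus or minus 0.8 kcal/mol in eight cases of ten; a barrier by itself moves by 6.3 kcal/mol in the median, at least twice as far as a gap (0.4 kcal/mol); these numbers leave aside how near either level comes to the truth.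

For this pair the gap's move is 1.4 kcal/mol: beyond the 0.8 kcal/mol that covers eight cases of ten; the pair's order holds: the phenyl member has the lower barrier at B3LYP-D3(BJ)/def2-SVP and at ωB97M-V/def2-TZVP.

How often such an estimate holds was counted on some computed cases of the class; for further cases it may hold less often.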